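Note to self, the groups at the reacting atoms in `C=CO[C@H:3]([CH:10]=[CH2:4])[O:8][c:2]1cc[cH:7][cH:9][cH:5]1>>C=CO/[CH:3]=[CH:10]\[CH2:4][C@@H:5]1[C:2](=[O:8])C=C[CH:7]=[CH:9]1`: C3 carries one hydrogen, a vinyloxy group, a vinyl group made of C10 and C4, and O8, which links it to C2 of a phenyl ring. C5 is a ring carbon next to C2 and carries one hydrogen. C4 is the methylene end of the vinyl group. The step drawn here, read from left to right, is a Claisen-type [3,3]-sigmatropic rearrangement of an allyl vinyl or allyl aryl ether, sulfide or amine. The reactant is a phenyl ether with a stereocentre at C3, which bears two oxygens. The product is a ketone: a six-membered carbon ring with C2 as the carbonyl carbon, and with C5 as a stereocentre bearing hydrogen and the open chain. C5-C4 forms and O8-C3 breaks. C2-O8 rises to a double bond, C3-C10 rises to a double bond, and C10-C4 drops to a single bond. In the ring, C5-C2 and C5-C9 each drop to a single bond, and C9-C7 rises to a double bond. C3-C10 is drawn Z in the product, with the vinyloxy oxygen and C4 on the same side. At the saddle point C3, C10, C4, C5, C2 and O8 form a ring of six atoms, in a boat shape, and C5-C9 and C9-C7 lie outside it. Every structure stays as optimised in the gas phase; a solvent model changes the energy alone; every barrier is taken from the reactant at its lowest located minimum; barriers are told in electronic energy, at B3LYP-D3(BJ)/def2-SVP. From the gas phase to a conductor-like polarizable continuum model of toluene this step's barrier goes from 33.8 kcal/mol to 32.8 kcal/mol, and the shift is -1.0 kcal/mol. Among the steps counted for the class, 2,229 in all, the shift of the barrier has -0.6 kcal/mol as its median and -1.1 kcal/mol to -0.1 kcal/mol as the span of eight in ten; this step belongs to those counted and lies within that span. With a further step of the class in view, the barrier in the gas phase less 0.6 kcal/mol serves as the estimate of the one in the conductor-like model of toluene; that estimate has a margin of 0.5 kcal/mol, the span's greatest distance from the median; the margin tells how well the one medium's barrier can stand in for the other's, nothing on the continuum model's accuracy; with 0.5 kcal/mol of margin on 0.6 kcal/mol, eight cases of ten share the sign of the shift, while its size runs from -1.1 kcal/mol to -0.1 kcal/mol. This step's barrier by the rule is 33.8 kcal/mol less 0.6 kcal/mol, which is 33.2 kcal/mol; computed in the conductor-like model of toluene, the barrier is 32.8 kcal/mol; the two lie 0.4 kcal/mol apart, inside the margin; had nothing been taken off, 1.0 kcal/mol would lie between the two. B3LYP-D3(BJ)/def2-SVP puts this step's gas-phase barrier too low: on the same geometries ωB97M-V/def2-TZVP gives 41.8 kcal/mol.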